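`CC(=O)O/[CH:6]=[CH:5]/[CH:2]=[CH2:4].Clc1ccccc1[CH:3]=[O:9]`

What sits at the reacting atoms? An acetoxy group hangs on C6, one end of the four-carbon chain C6, C5, C2, C4, and the other end, C4, is a bare methylene. The aldehyde carbon C3 carries a benzene ring with a chlorine on the ring carbon next to the point of attachment. The reaction in question is `CC(=O)O/[CH:6]=[CH:5]/[CH:2]=[CH2:4].Clc1ccccc1[CH:3]=[O:9]>>CC(=O)O[C@H:6]1[CH:5]=[CH:2][CH2:4][C@H:3](c2ccccc2Cl)[O:9]1`.

Which bonds change? C4-C3 and C6-O9 form, and the product holds a ring of six atoms. C2-C5 rises to a double bond, while C4-C2, C5-C6 and C3-O9 each drop to a single bond. As drawn, from left to right, this step is a hetero-Diels-Alder reaction of a diene with a heterodienophile.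

What could one expect from the structures alone? The forecaster reasoned that the oxygen of the acetoxy group would push electron density to C4 and make that end nucleophilic. It reasoned that the aldehyde carbon C3 would be the electrophilic end. The forecaster judged the ester a moderate donor and the aldehyde a moderate acceptor, and it expected a sluggish pairing without a Lewis acid. For the reaction energy, the forecaster reasoned that two pi bonds would be traded for two sigma bonds, and it expected a downhill step. It judged the carbonyl pi bond strong, and it expected that strength to trim the energy released.

How high is the climb? Unless something else is named, barriers are counted from the separated molecules and given in electronic energy, in the gas phase, at ωB97M-V/def2-TZVP//B3LYP-D3(BJ)/def2-SVP. The exo saddle point lies at a barrier that comes to 18.9 kcal/mol above the separated molecules, in electronic energy at ωB97M-V/def2-TZVP//B3LYP-D3(BJ)/def2-SVP in the gas phase. The blind forecast of 27.0 kcal/mol for the barrier in electronic energy above the separated molecules at ωB97M-V/def2-TZVP//B3LYP-D3(BJ)/def2-SVP in the gas phase turned out 8.1 kcal/mol too high.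

What happens as the kind of energy changes? Zero-point energy brings a barrier that comes to 20.9 kcal/mol above the separated molecules, in electronic energy with zero-point energy at ωB97M-V/def2-TZVP//B3LYP-D3(BJ)/def2-SVP in the gas phase. Enthalpy comes next, with a barrier that comes to 19.9 kcal/mol above the separated molecules, in enthalpy at ωB97M-V/def2-TZVP//B3LYP-D3(BJ)/def2-SVP in the gas phase. Free energy opens at a barrier that comes to 35.3 kcal/mol above the separated molecules, in free energy (harmonic, 1 atm) at ωB97M-V/def2-TZVP//B3LYP-D3(BJ)/def2-SVP in the gas phase. Another treatment of the low modes yields a barrier that comes to 36.1 kcal/mol above the separated molecules, in free energy (low modes after Grimme, 1 atm) at ωB97M-V/def2-TZVP//B3LYP-D3(BJ)/def2-SVP in the gas phase. A standard state fixes the reference amount of each molecule, and for dissolved molecules that reference is a molar concentration in place of a gas pressure. The harmonic treatment then stands at a barrier that comes to 33.4 kcal/mol above the separated molecules, in free energy (harmonic, 1 M) at ωB97M-V/def2-TZVP//B3LYP-D3(BJ)/def2-SVP in the gas phase. The low-mode treatment stands at a barrier that comes to 34.2 kcal/mol above the separated molecules, in free energy (low modes after Grimme, 1 M) at ωB97M-V/def2-TZVP//B3LYP-D3(BJ)/def2-SVP in the gas phase.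

Does the method matter? One set of structures, the saddle point and the minima on both sides as optimised at B3LYP-D3(BJ)/def2-SVP, gives a barrier in electronic energy above the separated molecules in the gas phase of 13.8 kcal/mol at B3LYP-D3(BJ)/def2-SVP, 18.3 kcal/mol at B3LYP-D3(BJ)/def2-TZVP, 11.7 kcal/mol at PBE0-D3(BJ)/def2-SVP and 18.9 kcal/mol at ωB97M-V/def2-TZVP. For the basis set, from B3LYP-D3(BJ)/def2-SVP to B3LYP-D3(BJ)/def2-TZVP//B3LYP-D3(BJ)/def2-SVP the barrier, counted from the separated molecules, rises by 4.5 kcal/mol; both barriers are in electronic energy in the gas phase. For the functional, from B3LYP-D3(BJ)/def2-SVP to PBE0-D3(BJ)/def2-SVP//B3LYP-D3(BJ)/def2-SVP the barrier, counted from the separated molecules, falls by 2.1 kcal/mol; both barriers are in electronic energy in the gas phase.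

What do continuum media do? Going from the gas phase to a conductor-like polarizable continuum model of acetonitrile at B3LYP-D3(BJ)/def2-SVP, in electronic energy, raises the barrier, counted from the separated molecules, by 1.8 kcal/mol. A second model comes next: going from the gas phase to the SMD (solvation model based on density) continuum model of acetonitrile at B3LYP-D3(BJ)/def2-SVP, in electronic energy, raises the barrier, counted from the separated molecules, by 1.2 kcal/mol. The third comparison is of the same kind: going from the gas phase to the SMD (solvation model based on density) continuum model of toluene at B3LYP-D3(BJ)/def2-SVP, in electronic energy, raises the barrier, counted from the separated molecules, by 1.2 kcal/mol.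

Where does the step lead? The path has a reaction energy that comes to -14.1 kcal/mol between the minima at the two ends of the path, in electronic energy at B3LYP-D3(BJ)/def2-SVP in the gas phase. It also has a reaction energy that comes to -20.6 kcal/mol between the minima at the two ends of the path, in electronic energy at ωB97M-V/def2-TZVP//B3LYP-D3(BJ)/def2-SVP in the gas phase. The step has a reaction energy that comes to -32.2 kcal/mol between the separate, relaxed molecules of the two sides, in electronic energy at ωB97M-V/def2-TZVP//B3LYP-D3(BJ)/def2-SVP in the gas phase. The blind forecast of -15.0 kcal/mol for the reaction energy in electronic energy between the separate, relaxed molecules of the two sides at ωB97M-V/def2-TZVP//B3LYP-D3(BJ)/def2-SVP in the gas phase turned out 17.2 kcal/mol too high.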